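`CC(C)[C@H:8]1[CH2:4][CH:3]=[N:5]1>>CC(C)/[CH:8]=[N:5]/[CH:3]=[CH2:4]`

`Fc1ccc([C@@H:8]2[CH2:4][CH:3]=[N:5]2)cc1>>Fc1ccc(/[CH:8]=[N:5]/[CH:3]=[CH2:4])cc1`

One class holds both reactions shown: taken from left to right as drawn, either one is a four-electron ring opening of a 1-azetine.

The same four ring atoms carry the bond changes in both the isopropyl member and the 4-fluorophenyl member. On the left-hand side of each reaction stands a four-membered ring of three carbons and one nitrogen, and on the right-hand side stands an open chain. Around the ring the atoms run C8, C4, C3, N5 and back to C8, with a double bond between C3 and N5 and a methylene at C4. Along the chain they run C4, C3, N5, C8, with C4 as a methylene end. C4-C8 breaks, and the ring is gone. C4-C3 rises to a double bond. N5-C8 rises to a double bond. C3-N5 drops to a single bond.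

The one group changed between the members is the substituent on C8: an isopropyl group in the isopropyl member, a 4-fluorophenyl group in the 4-fluorophenyl member. On both sides of each reaction it sits directly on C8, an atom whose bonds change. In the 4-fluorophenyl member C8 is bonded to one carbon of the benzene ring, and the fluorine stands at the ring position opposite that carbon.

Which member has the lower, that is the more negative, reaction energy is said only for differences above 1.0 kcal/mol; reactants and products keep the structures optimised at B3LYP-D3(BJ)/def2-SVP, at whichever level their energy is computed; right-hand side less left-hand side, taken between the reactant and the product, each at its lowest located minimum: that is either member's reaction energy; the reaction energies compared are electronic ones, for the gas phase.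

The isopropyl member has a reaction energy of -11.3 kcal/mol at B3LYP/def2-SVP, the 4-fluorophenyl member one of -17.4 kcal/mol, so that the 4-fluorophenyl member lies 6.1 kcal/mol lower.

At B3LYP-D3(BJ)/def2-SVP the isopropyl member shows a reaction energy of -10.2 kcal/mol, the 4-fluorophenyl member one of -16.2 kcal/mol: a difference of 6.0 kcal/mol, and the 4-fluorophenyl member lies lower.

The 4-fluorophenyl member's reaction energy less the isopropyl member's equals the energy of an exchange on paper, in which the 4-fluorophenyl member's reaction runs forwards and the isopropyl member's backwards.

On going from B3LYP/def2-SVP to B3LYP-D3(BJ)/def2-SVP the reaction energy of the isopropyl member shifts by +1.1 kcal/mol, the one of the 4-fluorophenyl member by +1.2 kcal/mol: the difference goes from -6.1 kcal/mol to -6.0 kcal/mol, a change of 0.1 kcal/mol.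

The count for this class covers 399 pairs built from 336 reactions: a reaction energy shifts by 1.0 kcal/mol in the median, a difference by 0.3 kcal/mol (sizes only); eight in ten differences change by 0.7 kcal/mol at most; a lower member is named at B3LYP/def2-SVP in 312 pairs; at B3LYP-D3(BJ)/def2-SVP that member stays lower in 297, gives way in 1, and the call is too close in 14; this pair is one of the pairs counted for the class.

For one more pair from the class, the difference at B3LYP-D3(BJ)/def2-SVP can be put equal to the one at B3LYP/def2-SVP, a rule that is off by 0.7 kcal/mol or less eight times out of ten; of the 312 ranked pairs the ranking survives in 297; single reaction energies are shifted at least twice as much, 1.0 kcal/mol against 0.3 kcal/mol in the median; agreement between the two settings is counted; the accuracy of either level is a separate matter.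

This pair's own difference changes by 0.1 kcal/mol between the two settings, within the rule's 0.7 kcal/mol; the 4-fluorophenyl member stays the lower member, at B3LYP/def2-SVP and at B3LYP-D3(BJ)/def2-SVP.

How often such an estimate holds was counted on some computed cases of the class; for further cases it may hold less often.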